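Frontier orbitals to begin with, and for those the two molecules need their names: partner A is `[CH:6]#[C:7]Cc1ccccn1`, which bears C6 and C7, and partner B is `C[S:3][OH:4]`, which bears S3, O4 and H4. Partner A has the HOMO of partner A at -6.9 eV at B3LYP-D3(BJ)/def2-SVP and the LUMO of partner A at -0.9 eV at B3LYP-D3(BJ)/def2-SVP. Partner B has the HOMO of partner B at -6.1 eV at B3LYP-D3(BJ)/def2-SVP and the LUMO of partner B at -0.1 eV at B3LYP-D3(BJ)/def2-SVP. Which filled orbital faces which empty one across the narrower gap? The gap from the HOMO of partner B to the LUMO of partner A at B3LYP-D3(BJ)/def2-SVP, 5.2 eV, is smaller than the gap from the HOMO of partner A to the LUMO of partner B at B3LYP-D3(BJ)/def2-SVP, 6.9 eV. Electron flow comes up again with the charges.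

Now the structures. The step as drawn: `c1ccc(C[C:7]#[CH:6])nc1.C[S:3][OH:4]>>C[S@@:3](/[CH:6]=[CH:7]/Cc1ccccn1)=[O:4]`. As drawn, from left to right, this step is a syn addition of a sulfenic acid to an alkyne over five centres, giving the vinyl sulfoxide.

Reading the drawing: C6 is the terminal alkyne carbon and still carries its own hydrogen. C7 is the internal one, and it carries the methylene group that links to the pyridine ring, attached at the ring carbon next to the nitrogen. On the other side, S3 carries a methyl group and O4, and O4 carries H4. Two bonds form, C7-H4 and C6-S3, and one breaks, O4-H4. H4 moves from oxygen to carbon, and sulfur lands on the terminal carbon. In the product C6 and C7 are joined by a double bond, S3-O4 has gone from a single to a double bond, and S3 bears O4, the methyl group and C6.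

Open questions for these notes. Do all three bonds change in one stage, or is there an intermediate? How long are they at the saddle point? Which partner gives electrons? How high is the climb, and where does the step end?

The path runs in one stage, with a single imaginary frequency of 832i cm-1 at the saddle point. Which bonds carry that motion? Of the stretching of the three forming and breaking bonds in the imaginary mode, C7-H4 makes up 57%. Of the stretching of the three forming and breaking bonds in the imaginary mode, O4-H4 makes up 42%, and of the stretching of the three forming and breaking bonds in the imaginary mode, C6-S3 makes up 1%.

Next, the geometry of that point. The optimised structure has lengths of 1.47 Å for C7-H4 and 2.33 Å for C6-S3 and 1.15 Å for O4-H4 at the transition state. To compare, the ends of the path have O4-H4 measuring 0.99 Å at the reactant end of the path, C7-H4 measuring 1.10 Å at the product end of the path and C6-S3 measuring 1.81 Å.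

Lengths of different bonds sit on different scales, so a common measure helps. The charges are IAO charges and the bond orders are of Wiberg's kind, in the IAO basis, at B3LYP-D3(BJ)/def2-SVP. How far has each bond come? C7-H4 has made 37% of its change in bond order at the transition state; C6-S3 has made 47% of its change in bond order. O4-H4 has made 31% of its change in bond order, and C6-S3 is further along than O4-H4 at the transition state. Where does that put the saddle point between reactant and product? The three forming and breaking bonds have made 38% of their change in bond order on average at the transition state, and the transition state is early. The spread over the three bonds comes as a synchronicity of 0.89 at the transition state.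

Back to the electrons: which partner gives them up? Partner B has given up 0.18 e of charge at the transition state, and partner A has taken up 0.18 e of charge at the transition state. Where on each partner does that show? S3 carries a charge of 0.33 e on S3 at the reactant end of the path and a charge of 0.64 e on S3 at the transition state. C7 carries a charge of -0.04 e on C7 at the reactant end of the path and a charge of -0.16 e on C7 at the transition state.

Now the climb, which needs an energy convention. The level is PBE0-D3(BJ)/def2-TZVP//B3LYP-D3(BJ)/def2-SVP in the gas phase, the energies are given in electronic energy with zero-point energy and a barrier is counted from the complex of the two partners, unless something else is named. On the height of the step, the barrier in electronic energy with zero-point energy above the complex of the two partners in the gas phase, always with the saddle point and the minima on both sides as optimised at B3LYP-D3(BJ)/def2-SVP, comes to 20.7 kcal/mol at B3LYP-D3(BJ)/def2-SVP, 21.2 kcal/mol at B3LYP/6-31G(d), 23.1 kcal/mol at M06-2X/def2-TZVP, 22.5 kcal/mol at ωB97M-V/def2-TZVP and 15.6 kcal/mol at PBE0-D3(BJ)/def2-TZVP. And where does the step end? The calculation closes it with a -26.7 kcal/mol reaction energy at PBE0-D3(BJ)/def2-TZVP//B3LYP-D3(BJ)/def2-SVP in the gas phase, in electronic energy with zero-point energy, between the minima at the two ends of the path.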